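At the reactant end of the path, the atoms are bonded as the left side of this reaction shows: `C1CC1[NH+:8](C1CC1)[BH3-:9].O=[C:4]=[O:1]>>C1CC1[N:8](C1CC1)[BH2:9].O=[CH:4][OH:1]`. As drawn, from left to right, this step is a transfer of two hydrogens from an amine borane to carbon dioxide.

In the amine borane, N8 has four bonds: one to H8, one to B9 and one to each of two three-membered carbon rings. N8 bears the positive formal charge and B9 the negative one. B9 carries three hydrogens, H9 among them. In carbon dioxide, C4 is double-bonded to O1 and to a second oxygen atom, and neither oxygen carries a hydrogen. Comparing the two sides of the drawing gives the changes. Two bonds form, H8-O1 and H9-C4, and two break, H8-N8 and B9-H9. H8 therefore moves from N8 to O1, and H9 moves from B9 to C4. As drawn, C4-O1 drops to a single bond. On the right, N8 and B9 remain joined and neither bears a formal charge; N8 keeps both rings and B9 keeps two hydrogens.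

The level is B3LYP-D3(BJ)/def2-SVP in the gas phase and the energies are given in electronic energy, unless something else is named; a barrier is counted from the complex of the two partners. By bond order is meant the Wiberg bond order in the IAO basis, by charge the IAO charge. On the climb, the bonds to look at are H8-O1 and H9-C4, which form, and H8-N8 and B9-H9, which break. 26% into the stretch of the path in which the bonds change, the electronic energy at B3LYP-D3(BJ)/def2-SVP in the gas phase stands at 14.2 kcal/mol above the complex of the two partners; H8-O1 is 1.59 Å long (bond order 0.12), H9-C4 is 1.68 Å long (0.17), H8-N8 is 1.03 Å long (0.76), B9-H9 is 1.26 Å long (0.77).

Where does the transition state lie? The transition state comes at 54% of the stretch of the path in which the bonds change. How far have the bond changes come there? Judged by how far the bond changes have come at the transition state, 58% on average (under 40% early, over 60% late), the transition state is central; the per cent of the stretch says where it lies on the way, which is another measure. How high is this saddle point? The calculation finds a barrier in electronic energy above the complex of the two partners at B3LYP-D3(BJ)/def2-SVP in the gas phase that comes to 20.8 kcal/mol. Beside it stands a barrier in electronic energy above the complex of the two partners at ωB97M-V/def2-TZVP//B3LYP-D3(BJ)/def2-SVP in the gas phase that comes to 26.5 kcal/mol.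

The path runs in one stage. Do the two bonds at H8 change together or one after the other? Along the path H8-O1 and H8-N8 change together. And how do the bonds at H9 stand against those at H8 at the transition state? At the transition state, H9-C4 is further along than H8-O1, and B9-H9 is further along than H8-N8 at the transition state.

The lengths and bond orders at the saddle point are those of H8-O1, H9-C4, H8-N8 and B9-H9. 54% into the stretch of the path in which the bonds change, the electronic energy at B3LYP-D3(BJ)/def2-SVP in the gas phase stands at 20.8 kcal/mol above the complex of the two partners; H8-O1 is 1.26 Å long (bond order 0.39), H9-C4 is 1.23 Å long (0.62), H8-N8 is 1.24 Å long (0.47), B9-H9 is 1.56 Å long (0.30).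

The point at 54% of that stretch is not the path's end: its energy stands 17.6 kcal/mol above the minimum at the product end of the path. The calculation gives a reaction energy in electronic energy between the minima at the two ends of the path at B3LYP-D3(BJ)/def2-SVP in the gas phase that comes to 3.2 kcal/mol.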